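Let us put the two reactants side by side on the board: `O[c:7]1[cH:9][cH:3]c[nH:1]1` and `C[n:1]1c[cH:3][cH:9][c:7]1O`. Each is a five-membered ring with a hydroxyl group on C7, and C7 is bonded to the ring nitrogen N1 on one side and to C9 on the other. C9 is bonded to C3, and C3 carries the hydrogen H3. With labels, the hydrogen member reads `O[c:7]1[cH:9][cH:3]c[nH:1]1>>O[C+:7]1[CH2:9][C-:3]=C[NH:1]1` and the methyl member `C[n:1]1c[cH:3][cH:9][c:7]1O>>C[N:1]1C=[C-:3][CH2:9][C+:7]1O`. Between reactant and product, C3-H3 breaks and C9-H3 forms. The product as drawn has a formal positive charge on C7 and a formal negative charge on C3.

What do we change? Only the group on N1: a hydrogen in one member, a methyl group in the other. N1 gains and gives up no bond as drawn. It sits next to C7, which is itself next to C9, the carbon that receives H3.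

What would one expect from the drawings alone? The forecaster reasoned that a methyl group on nitrogen is a weak electron donor. It reasoned that the nitrogen lone pair would then feed the positive centre at C7 better, in the product and to a lesser degree at the transition state. The forecaster thought the negative charge at C3 would feel the change much less. It argued that the methyl group would also make the reactant more electron rich, which should cancel part of the gain. The forecaster expected the methyl member to have the lower barrier, with a small gap between the two.

Before any energy goes on the board, our convention: energies are given in electronic energy at ωB97X-D3/def2-TZVP in the gas phase, unless something else is named, and a barrier is counted from the reactant as the data set optimised it. The energies at ωB97X-D3/def2-TZVP are those of the data set of Grambow, Pattanaik and Green; the set checked for each saddle point that the motion of the imaginary mode fits the bonds that change and reports no path followed down from any of them; bond orders, charges and any energy named at B3LYP-D3(BJ)/def2-SVP are ours, on the data set's geometries. On which member comes out where, the blind forecast that the methyl member would have the lower barrier holds: the barrier in electronic energy at ωB97X-D3/def2-TZVP in the gas phase (above the reactant as the data set optimised it) for the hydrogen member, 83.2 kcal/mol, is higher than that for the methyl member, 81.6 kcal/mol. As to the size of the difference: the blind forecast of 1.5 kcal/mol for the gap by which the methyl member would lie below the other, both barriers taken in electronic energy at ωB97X-D3/def2-TZVP in the gas phase (above the reactant as the data set optimised it), came out 0.1 kcal/mol too small, which counts as a hit. Written as one difference, the barrier in electronic energy at ωB97X-D3/def2-TZVP in the gas phase (above the reactant as the data set optimised it) of the methyl member lies 1.6 kcal/mol below that of the hydrogen member.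

Now we look at each saddle point, taking the two bonds to H3. For any talk of shares of change we note that the bond orders are of Wiberg's kind, in the IAO basis, at B3LYP-D3(BJ)/def2-SVP on the data set's geometries. In the hydrogen member the optimised structure has H3 between the two carbons, and C9-H3 at the transition state of the hydrogen member, 1.22 Å, is shorter than C3-H3, 1.37 Å. We turn to the methyl member and ask the same of its bridge: C3-H3 at the transition state of the methyl member, 1.36 Å, is longer than C9-H3, 1.23 Å. Setting the two pictures next to each other, the two members are about the same in the C9-H3 distance, the C3-H3 distance, the share of its change in bond order that C9-H3 has made and the share of its change in bond order that C3-H3 has made, all at the transition state.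

That leaves the product side, where C7 with its formal positive charge is bonded directly to N1. For the two reaction energies the calculation finds that the reaction energy in electronic energy at ωB97X-D3/def2-TZVP in the gas phase (between the two sides as the data set optimised them) for the methyl member, 67.5 kcal/mol, is lower than that for the hydrogen member, 70.2 kcal/mol.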